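A forecaster working blind could see the structures, the bonds that change, the level and the medium, and none of the calculation's numbers. The reaction as drawn is `Cl[C:5]1=[CH:9][CH:2]=[CH:6]CC1.O=[N+]([O-])[C:3]#[C:1]C(F)(F)F>>O=[N+]([O-])[C:3]1=[C:1](C(F)(F)F)[C@H:6]2CC[C@:5]1(Cl)[CH:9]=[CH:2]2`. As drawn, from left to right, this step is a Diels-Alder reaction with an alkyne as the dienophile. Partner A is `Cl[C:5]1=[CH:9][CH:2]=[CH:6]CC1`, which bears C2, C5, C6 and C9, and partner B is `O=[N+]([O-])[C:3]#[C:1]C(F)(F)F`, which bears C1 and C3.

In partner A, a ring of six carbon atoms holds the diene, which runs through C5, C9, C2 and C6, with double bonds at C5-C9 and C2-C6. The chlorine stands on C5, and two methylene carbons link C6 back to C5. In partner B, C3 carries the nitro group, C1 carries the trifluoromethyl group, and C3-C1 is a triple bond. Two bonds form, C5-C3 and C6-C1. C5-C9 and C2-C6 drop to single bonds, C9-C2 rises to a double bond, and the bridged bicyclic product keeps a double bond between C3 and C1.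

The nitro and trifluoromethyl groups should make the alkyne very electron-poor, with a low empty orbital, and the chlorinated diene should act as the electron donor. The forecaster reasoned that this polarised pairing would ease the addition, and it guessed a figure for the barrier from that. The forecaster reasoned that the nitro group would make C1 the most electrophilic site. It thought that the chlorine on C5 would push electron density through the diene toward C6. It expected C6-C1 to advance first and to reach a distance close to that of a well-developed forming bond. C5-C3 should trail at a clearly greater distance. The forecaster reasoned that this exchange of pi bonds for sigma bonds would be strongly downhill. It expected an early transition state from that, with long forming bonds and a saddle point resembling the separated reactants.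

Turning to energy, what follows is electronic energy at ωB97M-V/def2-TZVP on geometries from B3LYP-D3(BJ)/def2-SVP in the gas phase, with each barrier counted from the separated molecules, wherever nothing else is named. Between the two sides of the step, the calculation places a -70.6 kcal/mol reaction energy in electronic energy between the separate, relaxed molecules of the two sides at ωB97M-V/def2-TZVP//B3LYP-D3(BJ)/def2-SVP in the gas phase. The climb comes out as a barrier that comes to 8.9 kcal/mol in electronic energy above the separated molecules at ωB97M-V/def2-TZVP//B3LYP-D3(BJ)/def2-SVP in the gas phase. The blind forecast of 14.0 kcal/mol for the barrier in electronic energy above the separated molecules at ωB97M-V/def2-TZVP//B3LYP-D3(BJ)/def2-SVP in the gas phase came out 5.1 kcal/mol too high.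

Next comes the geometry. The computed product has a C6-C1 distance of 1.52 Å at the product end of the path and a C5-C3 distance of 1.52 Å. The optimised saddle point has a C6-C1 distance of 2.04 Å at the transition state. The forecast of 2.15 Å for C6-C1 came out 0.11 Å too long, which counts as a hit. The same structure has a C5-C3 distance of 2.99 Å. The forecast of 2.45 Å for C5-C3 came out 0.54 Å too short.

How far have the bonds come at the saddle point? Here, by bond order is meant the Wiberg bond order in the IAO basis, by charge the IAO charge, at B3LYP-D3(BJ)/def2-SVP. In partner A, the three links of the diene carry a bond order of 1.28 for C9-C2 at the transition state, a bond order of 1.59 for C5-C9 and a bond order of 1.42 for C2-C6. In partner B, the link between the two alkyne carbons carries a bond order of 2.30 for C3-C1. For the new bonds, C6-C1 has made 40% of its change in bond order, and C5-C3 has made 8% of its change in bond order. The two forming bonds have made 24% of their change in bond order on average. The blind forecast that the transition state would be early holds: the saddle point is early.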